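`C[C:6]#[N+:2][O-:9].COC[C:7]#[CH:3]>>COC[c:7]1[c:6](C)[n:2][o:9][cH:3]1`

`C1CC1[C:6]#[N+:2][O-:9].COC[C:7]#[CH:3]>>COC[c:7]1[c:6](C2CC2)[n:2][o:9][cH:3]1`

The two reactions drawn here belong to one class: read from left to right, each is a 1,3-dipolar cycloaddition of a nitrile oxide to an alkyne.

The single change between the two structures is the group on C6: a methyl group in the methyl member, a cyclopropyl group in the cyclopropyl member. That group is bonded directly to a reacting atom. C6 is one end of a new bond. Each nitrile oxide has the chain C6, N2, O9: C6 is triple-bonded to N2, which carries a formal positive charge, and O9 is singly bonded to N2 and carries a formal negative charge. The other molecule is the same in both members, a terminal alkyne with its triple bond between C3 and C7. C3 bears a hydrogen, and C7 bears a methoxymethyl group. Two bonds form in both reactions: C6-C7 and O9-C3. No bond breaks as drawn. C6-N2 drops to a double bond, and C7-C3 drops to a double bond. Each product is an isoxazole, a ring of five atoms in the order O9, N2, C6, C7, C3. The methyl member gives the methyl-bearing isoxazole, and the cyclopropyl member gives the cyclopropyl-bearing one.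

The energies in both media rest on the geometries optimised in the gas phase; all barriers here are electronic energies from one level, B3LYP-D3(BJ)/def2-SVP; a barrier means, for both members, the height above the separated molecules; gaps of 1.0 kcal/mol or less are left uncalled.

In the gas phase, the methyl member has a barrier of 9.0 kcal/mol and the cyclopropyl member one of 9.5 kcal/mol, a gap of 0.5 kcal/mol: too close to call.

In a conductor-like polarizable continuum model of acetonitrile the barrier is 12.4 kcal/mol for the methyl member and 11.2 kcal/mol for the cyclopropyl member, a gap of 1.2 kcal/mol with the cyclopropyl member as the lower.

Going from the gas phase to the conductor-like model of acetonitrile, the barrier of the methyl member moves by +3.4 kcal/mol, that of the cyclopropyl member by +1.7 kcal/mol; the gap, the cyclopropyl member's barrier less the methyl member's, goes from +0.5 kcal/mol to -1.2 kcal/mol: a move of 1.7 kcal/mol.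

For the 101 pairs counted in this class, which 82 reactions make up, the sizes of the moves have these medians: 2.0 kcal/mol for a barrier, 0.3 kcal/mol for a gap; for eight of ten gaps the move is 0.9 kcal/mol or less; among the 51 pairs with a called gap in the gas phase the order is the same in the conductor-like model of acetonitrile for 43, the other way round for none and too close to call for 8; this pair is one of those counted.

Where a further pair of the class comes in, take the gap in the gas phase as the estimate of the gap in the conductor-like model of acetonitrile, usually to within 0.9 kcal/mol; against a gap's 0.3 kcal/mol, a barrier's own median move is 2.0 kcal/mol: twice as much or more; what is counted is how the change of medium carries through a pair, not the error of the continuum model.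

This pair's gap moves by 1.7 kcal/mol, beyond the 0.9 kcal/mol that eight of ten keep; in the gas phase the two are too close to call; in the conductor-like model of acetonitrile the cyclopropyl member has the lower barrier.

How often such an estimate holds was counted on some computed cases of the class; for further cases it may hold less often.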